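The forecaster could see the two drawn structures, the list of bonds that change, and the fact that the boat-shaped path was wanted. It could see no energy, no distance and no bond order. The starting material is `C=COCC(=C)COC`, with labels `COC[C:2]([CH2:5][O:3][CH:9]=[CH2:6])=[CH2:4]`, and the product is `C=C(CCC=O)COC`.

Reading the drawing is simple enough. O3 carries a vinyl group, C9 and C6, on one side and the methylene C5 on the other. C5 is attached to C2, which bears the methylene end C4 and also a methoxymethyl arm. In the product C6-C4 is a new bond and O3-C5 is lost. Around them C9-O3 rises to a double bond, which gives the aldehyde, and C5-C2 rises to a double bond as well. C6-C9 drops to a single bond and C2-C4 drops to a single bond. The reacting atoms form a ring of six atoms at the transition state, in the boat shape.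

From this the forecaster reasoned that bond making and bond breaking would be coupled around the ring, that no charged intermediate should be needed. The forecaster thought the methoxymethyl arm on C2 would trim the barrier only slightly. The forecaster argued that in the boat the two fragments would eclipse each other and that overlap at the two ends should be poorer than in a chair, so it expected a barrier somewhat above what a chair would cost. It reasoned that a boat should pull in tighter at the new carbon-carbon bond to make up for the poor alignment, so the C6-C4 gap was expected on the short side. The carbon-oxygen bond was expected to be clearly stretched. The forecaster pictured both bonds as roughly midway through their change, so the transition state should lie in the middle of the path.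

Now to what the calculation finds, starting with the geometry. The optimised saddle point has a single imaginary frequency of 446i cm-1, and the path runs in one stage. The new carbon-carbon contact comes out as C6-C4 at 2.39 Å at the transition state, against C6-C4 at 1.54 Å at the product end of the path. On that distance, the blind forecast of 2.22 Å for C6-C4 at the transition state came out 0.17 Å too short. The departing bond shows O3-C5 at 1.93 Å, having started as O3-C5 at 1.42 Å at the reactant end of the path. The blind forecast of 1.95 Å for O3-C5 at the transition state came out 0.02 Å too long, which counts as a hit.

Distances alone do not tell a bench chemist how much bonding is left, and for that one turns to bond orders. A word on terms: by bond order is meant the Wiberg bond order in the IAO basis, by charge the IAO charge, at B3LYP-D3(BJ)/def2-SVP. The two ends of the ring carry a bond order of 0.31 for C6-C4 at the transition state and a bond order of 0.43 for O3-C5. Read as progress, C6-C4 has covered 31% of the way to its product bond order, while O3-C5 has covered 55% of the way to its product bond order. Put side by side, at the transition state, O3-C5 is further along than C6-C4. The forecaster had pictured both bonds as roughly midway, but C6-C4 is less far along than that. The four bonds that only change order sit between single and double: the oxygen side has a bond order of 1.40 for C9-O3 at the transition state and a bond order of 1.52 for C6-C9, and the allyl side has a bond order of 1.36 for C5-C2 and a bond order of 1.51 for C2-C4. The overall measure is a synchronicity of 0.72 at the transition state. In the motion across the saddle, of the stretching of the two forming and breaking bonds in the imaginary mode, C6-C4 makes up 47%, and of the stretching of the two forming and breaking bonds in the imaginary mode, O3-C5 makes up 53%. Oxygen picks up some charge along the way, with a charge of -0.33 e on O3 at the reactant end of the path and a charge of -0.42 e on O3 at the transition state. For the pair of reacting bonds, on average the two forming and breaking bonds stand at 43% of their change in bond order. Where the saddle point lies on the path: the blind forecast that the transition state would be central holds: the saddle point is central.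

That leaves the energies. As a convention, energies are given in electronic energy at ωB97M-V/def2-TZVP//B3LYP-D3(BJ)/def2-SVP in the gas phase, unless something else is named, and a barrier is counted from the reactant at its lowest located minimum. The overall change is a reaction energy in electronic energy between the separate, relaxed molecules of the two sides at ωB97M-V/def2-TZVP//B3LYP-D3(BJ)/def2-SVP in the gas phase that comes to -19.0 kcal/mol. Getting over the boat costs a barrier in electronic energy above the reactant at its lowest located minimum at ωB97M-V/def2-TZVP//B3LYP-D3(BJ)/def2-SVP in the gas phase that comes to 36.7 kcal/mol. As for the height of the climb, the blind forecast of 32.0 kcal/mol for the barrier in electronic energy above the reactant at its lowest located minimum at ωB97M-V/def2-TZVP//B3LYP-D3(BJ)/def2-SVP in the gas phase came out 4.7 kcal/mol too low.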